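`FC(F)(F)[C:7]1=[CH:3]CCC1.C[C:9](=[O:10])[O:2][OH:1]>>FC(F)(F)[C@:7]12CCC[C@H:3]1[O:1]2.C[C:9]([OH:10])=[O:2]`

`COC[C:7]1=[CH:3]CCC1.C[C:9](=[O:10])[O:2][OH:1]>>COC[C@:7]12CCC[C@H:3]1[O:1]2.C[C:9]([OH:10])=[O:2]`

Taken from left to right as drawn, the one reaction is an epoxidation of an alkene by a peracid (the Prilezhaev reaction) and so is the other.

One group is all that changes between the two drawings: a trifluoromethyl group in the trifluoromethyl member, a methoxymethyl group in the methoxymethyl member. On the left-hand side of each reaction stand a cyclopentene carrying that group and the peracid. On the right-hand side stand an epoxide, whose three-membered ring of two carbons and one oxygen is fused to the five-membered carbon ring, and acetic acid. The right-hand side has three bonds that the left-hand side lacks: C7-O1 and C3-O1, which close the epoxide, and H1-O10, which completes the acid's hydroxyl group. Two bonds are gone: O1-O2 and O1-H1. C7-C3 drops to a single bond, C9-O10 drops to a single bond, and O2-C9 rises to a double bond. In both members the changed group sits directly on C7, an atom whose bonds change. On the left-hand side C7 is one end of the ring double bond; on the right-hand side it is a carbon of the epoxide, bonded to O1. C3 is the neighbouring ring atom, so the group stands next to that atom on each side.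

At neither level is a structure relaxed again: reactants and products stand as optimised at B3LYP-D3(BJ)/def2-SVP; neither the kind of energy nor the medium changes: each number is an electronic reaction energy in the gas phase; either member's reaction energy is a difference between the separate, relaxed molecules of the two sides: right-hand side less left-hand side; reaction energies are ranked with their signs, the more negative being the lower, and not ranked at 1.0 kcal/mol or less apart.

The reaction energies at B3LYP-D3(BJ)/def2-SVP are -50.6 kcal/mol (the trifluoromethyl member) and -53.1 kcal/mol (the methoxymethyl member); the two differ by 2.5 kcal/mol, with the methoxymethyl member the lower.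

At B3LYP-D3(BJ)/def2-TZVP the reaction energy of the trifluoromethyl member is -46.9 kcal/mol and that of the methoxymethyl member -48.8 kcal/mol: a difference of 1.9 kcal/mol, and the methoxymethyl member lies lower.

The methoxymethyl member's reaction energy less the trifluoromethyl member's equals the energy of an exchange on paper, in which the methoxymethyl member's reaction runs forwards and the trifluoromethyl member's backwards.

The trifluoromethyl member's reaction energy shifts by +3.7 kcal/mol between B3LYP-D3(BJ)/def2-SVP and B3LYP-D3(BJ)/def2-TZVP; the methoxymethyl member's shifts by +4.3 kcal/mol; the difference was -2.5 kcal/mol and becomes -1.9 kcal/mol: a change of 0.6 kcal/mol.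

For 570 pairs from 412 reactions of the class, the median shift of a reaction energy is 2.9 kcal/mol in size, the median change of a difference 0.2 kcal/mol; eight in ten differences change by 0.5 kcal/mol or less; for the 314 pairs that can be ranked at B3LYP-D3(BJ)/def2-SVP, the ranking at B3LYP-D3(BJ)/def2-TZVP is the same in 302, reversed in none and too close to call in 12; that count includes this pair.

In the case of one more pair from this class, the difference at B3LYP-D3(BJ)/def2-SVP serves as the estimate at B3LYP-D3(BJ)/def2-TZVP, to within 0.5 kcal/mol eight times out of ten; of the 314 ranked pairs the ranking survives in 302; single reaction energies are shifted at least twice as much, 2.9 kcal/mol against 0.2 kcal/mol in the median; the 0.5 kcal/mol reflects how the differences scatter, not how accurate either level is.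

This pair: a change of 0.6 kcal/mol in the difference, outside the 0.5 kcal/mol that covers eight pairs in ten; the methoxymethyl member stays the lower member, at B3LYP-D3(BJ)/def2-SVP and at B3LYP-D3(BJ)/def2-TZVP.

How often such an estimate holds was counted on some computed cases of the class; for further cases it may hold less often.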